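Question: for the step `Clc1cccc([N:2]=[N+:8]=[N-:5])c1.O=[N+]([O-])[C:6]1=[CH:1]CCC1>>O=[N+]([O-])[C@@:6]12CCC[C@@H:1]1[N:5]=[N:8][N:2]2c1cccc(Cl)c1`, how high is the barrier and what does the transition state look like?

The forecaster thought of the aryl azide as a three-atom dipole and of the nitro-substituted double bond as its two-atom component. The step drawn here, read from left to right, is a 1,3-dipolar cycloaddition of an azide to an alkene. Partner A is `[N-:5]=[N+:8]=[N:2]c1cccc(Cl)c1`, which bears N2, N5 and N8, and partner B is `O=[N+]([O-])[C:6]1=[CH:1]CCC1`, which bears C1 and C6. N2 carries the aryl ring, C6 carries the nitro group, and C1 carries a hydrogen. N2-C6 and N5-C1 form, and a new five-membered ring closes.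

The forecaster reasoned that the nitro group on C6 would pull electron density out of the double bond and that C1 would become the electrophilic end. The forecaster mistook the terminal N5 for the nucleophilic end of the azide, which is in fact the substituted N2, and inferred that N5 would attack C1. The forecaster judged that N2 with its aryl ring would meet resistance at the substituted C6 and that N2-C6 would be the more difficult bond. One would therefore expect N5-C1 to be the shorter of the two at the transition state and N2-C6 to stay clearly longer.

On the barrier, the forecaster reasoned that the nitro group would lower the empty orbital of the alkene and that the chloro-substituted aryl group would make the azide more reactive, though the latter is probably mistaken, as an electron-withdrawing aryl group tends to slow an azide's addition to an electron-poor alkene. The forecaster reasoned that the trisubstituted double bond and the lost conjugation with the nitro group would raise the cost. The forecaster balanced these effects to reach its barrier. The forecaster concluded that one bond partly formed and the other only beginning would place the transition state neither early nor late but central.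

Turning to the calculation, the path has a single stage. The geometry of the saddle point comes next. The optimised structure has an N5-C1 distance of 2.03 Å at the transition state; the forecast of 2.05 Å for N5-C1 proved 0.02 Å too long, which counts as a hit. The second new bond shows an N2-C6 distance of 2.19 Å; the forecast of 2.50 Å for N2-C6 proved 0.31 Å too long. The closed ring has an N2-C6 distance of 1.44 Å at the product end of the path and an N5-C1 distance of 1.47 Å.

Bonding at the saddle point is the next question. The bond orders are of Wiberg's kind, in the IAO basis and the charges are IAO charges, at B3LYP-D3(BJ)/def2-SVP. On that footing the structure has N5-C1 with a bond order of 0.42 at the transition state and N2-C6 with a bond order of 0.28. Inside the two partners the computed values are N2-N8 with a bond order of 1.40, C6-C1 with a bond order of 1.42 and N5-N8 with a bond order of 2.07. N5-C1 has made 42% of its change in bond order, and N2-C6 has made 28% of its change in bond order. The two forming bonds have made 35% of their change in bond order on average, and the structure has a synchronicity of 0.81 at the transition state. The blind forecast that the transition state would be central does not hold: the transition state is early.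

The orbitals of the separate partners come next. The gap from the HOMO of partner A to the LUMO of partner B at B3LYP-D3(BJ)/def2-SVP, 4.2 eV, is smaller than the gap from the HOMO of partner B to the LUMO of partner A at B3LYP-D3(BJ)/def2-SVP, 6.3 eV.

Energy is the remaining question. Unless something else is named, barriers are counted from the separated molecules and given in electronic energy with zero-point energy, in the gas phase, at M06-2X/def2-TZVP//B3LYP-D3(BJ)/def2-SVP. The step as a whole carries a reaction energy that comes to -26.0 kcal/mol between the separate, relaxed molecules of the two sides, in electronic energy with zero-point energy at M06-2X/def2-TZVP//B3LYP-D3(BJ)/def2-SVP in the gas phase. The price of reshaping the partners appears at the saddle point, where the electronic distortion energy of partner A at B3LYP-D3(BJ)/def2-SVP in the gas phase, 22.8 kcal/mol, is larger than that of partner B, 8.2 kcal/mol. Against this stands an electronic interaction energy of -22.4 kcal/mol between the two distorted partners at the transition state at B3LYP-D3(BJ)/def2-SVP in the gas phase. The 22.8 kcal/mol of electronic energy to distort partner A, the 8.2 kcal/mol of electronic energy to distort partner B and the electronic interaction energy of -22.4 kcal/mol between them add up to the barrier of 8.6 kcal/mol in electronic energy above the separated molecules at B3LYP-D3(BJ)/def2-SVP in the gas phase. For the question posed, the calculation arrives at a barrier that comes to 19.1 kcal/mol above the separated molecules, in electronic energy with zero-point energy at M06-2X/def2-TZVP//B3LYP-D3(BJ)/def2-SVP in the gas phase. The blind forecast of 17.5 kcal/mol for the barrier in electronic energy with zero-point energy above the separated molecules at M06-2X/def2-TZVP//B3LYP-D3(BJ)/def2-SVP in the gas phase proved 1.6 kcal/mol too low, which counts as a hit.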